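Before any number is trusted, what does the drawing itself show? In `C[N-:3][N+:5]#[C:4]C(F)(F)F`, N3 carries a methyl group and a formal negative charge, N5 carries the formal positive charge, and C4 bears the trifluoromethyl group. In `CC(C)[C:1](C)=[CH2:2]`, C1 bears a methyl group and an isopropyl group, while C2 is a bare methylene end.

What has to happen to these two molecules? The first offers two ends, N3 and C4, and the second offers two carbons, C1 and C2. Two orientations are open. On the substituted carbon at carbon path, drawn as `C[N-:3][N+:5]#[C:4]C(F)(F)F.CC(C)[C:1](C)=[CH2:2]>>CC(C)[C@@:1]1(C)[C:4](C(F)(F)F)=[N:5][N:3](C)[CH2:2]1`, C4-C1 and N3-C2 form. On the substituted carbon at nitrogen path, drawn as `C[N-:3][N+:5]#[C:4]C(F)(F)F.CC(C)[C:1](C)=[CH2:2]>>CC(C)[C@@:1]1(C)[N:3](C)[N:5]=[C:4](C(F)(F)F)[CH2:2]1`, C4-C2 and N3-C1 form. Either way C1-C2 drops to a single bond, C4-N5 drops from a triple to a double bond, and the reacting atoms form a ring of five atoms at the transition state. The drawing names the two orientations and stops there.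

Which orientation should be expected from the structures alone? The forecaster reasoned that the trifluoromethyl group would pull density out of the dipole and lower its empty orbital. It reasoned that the filled orbital of the alkene would have its larger lobe on C2 and that the empty orbital of the dipole would have its larger lobe on C4. The forecaster reasoned that matching these lobes would bond C4 to C2 and N3 to C1. It thought that a new bond from C1 to the nitrogen with its small methyl group should form more readily than one to the carbon bearing the trifluoromethyl group. The forecaster judged that both effects would favour the substituted carbon at nitrogen path, and it expected that a clear gap would separate the two barriers.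

One convention comes first: unless the sentence names something else, read every energy as electronic energy at ωB97M-V/def2-TZVP on geometries from B3LYP-D3(BJ)/def2-SVP in the gas phase and every barrier as measured from the separated molecules. The blind forecast that the substituted carbon at nitrogen path would have the lower barrier holds: the barrier in electronic energy above the separated molecules at ωB97M-V/def2-TZVP//B3LYP-D3(BJ)/def2-SVP in the gas phase on the substituted carbon at nitrogen path, 5.5 kcal/mol, is lower than that on the substituted carbon at carbon path, 8.0 kcal/mol. On the size of the margin, the blind forecast of 3.5 kcal/mol for the gap by which the substituted carbon at nitrogen path would lie below the other, both barriers taken in electronic energy above the separated molecules at ωB97M-V/def2-TZVP//B3LYP-D3(BJ)/def2-SVP in the gas phase, came out 1.0 kcal/mol too large, which counts as a hit.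

What can be said of the two paths as a pair? The substituted carbon at nitrogen path is favoured over the substituted carbon at carbon path, of the paths computed, and the barrier in electronic energy above the separated molecules at ωB97M-V/def2-TZVP//B3LYP-D3(BJ)/def2-SVP in the gas phase of the substituted carbon at nitrogen path lies 2.5 kcal/mol below that of the substituted carbon at carbon path.

Those are heights. What has to be known next is how each saddle point is built. Take the orientation that joins C4 to C1. Its saddle point shows lengths of 2.37 Å for C4-C1 and 2.41 Å for N3-C2 at the transition state of the substituted carbon at carbon path.

How much bond is present at such distances? A length alone leaves that open, and the answer needs bond orders. For these, the bond orders are of Wiberg's kind, in the IAO basis, at B3LYP-D3(BJ)/def2-SVP. C4-C1 has covered 24% of the way to its product bond order at the transition state of the substituted carbon at carbon path, and N3-C2 has covered 22% of the way to its product bond order. C4-C1 and N3-C2 are about equally far along at the transition state of the substituted carbon at carbon path.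

The same questions go to the other orientation, the one that joins C4 to C2. Its saddle point has lengths of 2.29 Å for C4-C2 and 2.65 Å for N3-C1 at the transition state of the substituted carbon at nitrogen path. C4-C2 has covered 24% of the way to its product bond order, and N3-C1 has covered 14% of the way to its product bond order.

Where on the way from the separated molecules to the rings do these saddle points stand? The transition state is early in both paths.

What about the far end of each path? The products are `CC(C)[C@]1(C)CN(C)N=C1C(F)(F)F` on one path and `CC(C)[C@]1(C)CC(C(F)(F)F)=NN1C` on the other. For these two rings, the reaction energy in electronic energy between the separate, relaxed molecules of the two sides at ωB97M-V/def2-TZVP//B3LYP-D3(BJ)/def2-SVP in the gas phase on the substituted carbon at carbon path, -73.0 kcal/mol, is higher than that on the substituted carbon at nitrogen path, -75.1 kcal/mol.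

One doubt remains to be tested: how much of the barrier picture hangs on the method? A second reading comes from the method used for the geometries, where the barrier in electronic energy above the separated molecules at B3LYP-D3(BJ)/def2-SVP in the gas phase on the substituted carbon at nitrogen path, 0.0 kcal/mol, is lower than that on the substituted carbon at carbon path, 2.1 kcal/mol.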